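The forecaster pictured a bridged bicyclic lactone at first sight.

The step as drawn is `C[C:2]1=[C:9](Br)[C@@:8]2(F)[C:7](=O)[O:5][C@@H:6]1[CH:11]=[CH:3]2>>O=[C:7]=[O:5].C[c:2]1[cH:6][cH:11][cH:3][c:8](F)[c:9]1Br`.

As drawn, from left to right, this step is a retro-Diels-Alder loss of carbon dioxide from the bicyclic adduct of a 2-pyrone and an alkyne.

What do the structures show? In `C[C:2]1=[C:9](Br)[C@:8]2(F)[CH:3]=[CH:11][C@H:6]1[O:5][C:7]2=O`, C6 carries a hydrogen and is joined to O5, C2 and C11. C8 carries the fluorine and is joined to C7, C9 and C3. C7 is the carbonyl carbon of the lactone bridge, and O5 links it to C6. The methyl group stands on C2 and the bromine on C9. C2 and C9 share a drawn double bond, and so do C3 and C11. The bonds that break are C6-O5 and C8-C7. The carbons C2, C9, C8, C3, C11 and C6 form a ring in the reactant and remain as the ring of `Cc1cccc(F)c1Br`, while C7 and O5 leave as `O=C=O`.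

How high should the barrier be? The forecaster reasoned that forming a benzene ring and carbon dioxide would give a large driving force. It thought that the methyl group on C2 and the bromine on C9 would lower the barrier slightly.

How far should each bond stretch? The forecaster reasoned that stretching C6-O5 would put partial negative charge on O5. It expected the carbonyl on C7 to delocalise that charge well, so C6-O5 should stretch the further of the two. The forecaster thought that the fluorine on C8 would disfavour positive character there. It concluded that C8-C7 should stretch somewhat less.

Where on the path should the saddle point lie? The forecaster argued that both bonds would stand roughly midway between bonded and separated. It expected a central transition state despite the driving force.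

Now the calculation, and the geometry comes first. The path begins with a C8-C7 distance of 1.56 Å at the reactant end of the path and a C6-O5 distance of 1.46 Å. The saddle point carries a single imaginary frequency of 602i cm-1. For the carbon-carbon bridge bond, the optimised structure has a C8-C7 distance of 1.77 Å at the transition state. The forecast of 2.02 Å for C8-C7 came out 0.25 Å too long. For the carbon-oxygen bridge bond, it has a C6-O5 distance of 1.91 Å. The forecast of 2.20 Å for C6-O5 came out 0.29 Å too long.

How high is the climb? Barriers are counted from the reactant at its lowest located minimum; unless something else is named they are given in enthalpy, in the gas phase, at ωB97M-V/def2-TZVP//B3LYP-D3(BJ)/def2-SVP. For the step as a whole, the calculation gives a reaction energy of -47.5 kcal/mol in enthalpy between the separate, relaxed molecules of the two sides at ωB97M-V/def2-TZVP//B3LYP-D3(BJ)/def2-SVP in the gas phase. The climb to the saddle point comes out as a 17.9 kcal/mol barrier in enthalpy above the reactant at its lowest located minimum at ωB97M-V/def2-TZVP//B3LYP-D3(BJ)/def2-SVP in the gas phase. The blind forecast of 23.0 kcal/mol for the barrier in enthalpy above the reactant at its lowest located minimum at ωB97M-V/def2-TZVP//B3LYP-D3(BJ)/def2-SVP in the gas phase came out 5.1 kcal/mol too high.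

How far have the bonds come at the saddle point? By bond order is meant the Wiberg bond order in the IAO basis, by charge the IAO charge, at B3LYP-D3(BJ)/def2-SVP. The two bridge bonds show C8-C7 with a bond order of 0.61 at the transition state and C6-O5 with a bond order of 0.46. The ring bonds drawn double in the reactant show C9-C2 with a bond order of 1.63 and C3-C11 with a bond order of 1.71. Their neighbours on C6 show C11-C6 with a bond order of 1.17 and C6-C2 with a bond order of 1.14. In the leaving fragment stands O5-C7 with a bond order of 1.40. C8-C7 stands at 30% of its change in bond order, and C6-O5 stands at 49% of its change in bond order. On average the two breaking bonds stand at 39% of their change in bond order. The blind forecast that the transition state would be central does not hold: the saddle point is early.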